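Notes to self, starting from the drawing. On the left, `[CH:3]#[N+:8][CH2-:9]` has one hydrogen on C3 and a methylene end at C9, with N8 between them, and the ketone `C1C[C:7](=[O:5])C1` has two ring methylene groups next to its carbonyl carbon C7, which carries O5. On the right stands `C1C[C:7]2(C1)[CH:3]=[N:8][CH2:9][O:5]2`.

The step drawn here, read from left to right, is a 1,3-dipolar cycloaddition of a nitrile ylide to a carbonyl group.

The ylide is drawn with formal charges, plus on N8 and minus on C9. The ketone is a four-membered carbon ring bearing a carbonyl group. The product is an uncharged spiro compound: a five-membered ring holding one oxygen and one nitrogen shares one carbon with a four-membered carbon ring. That shared carbon is C7, now bonded to O5 and C3 as well as to its two ring methylene groups. Two bonds are new on the product side: C3-C7 forms and C9-O5 forms. No bond is gone outright as drawn. C7-O5 drops to a single bond. C3 has a triple bond to nitrogen on the left and a double bond on the right. C9 is now a methylene group between N8 and O5.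

A reaction energy is the difference between the separate, relaxed molecules of the two sides; both levels are run on one set of geometries, from B3LYP-D3(BJ)/def2-SVP; the comparison is of electronic energies in the gas phase.

This step's reaction energy reads -47.0 kcal/mol at B3LYP/def2-SVP and -52.2 kcal/mol at B3LYP-D3(BJ)/def2-SVP; that is a shift of -5.2 kcal/mol.

For this class (51 counted steps), shifts run from -8.4 kcal/mol to -4.8 kcal/mol in eight cases of ten, with a median of -7.0 kcal/mol; this step is among those counted and lies inside that span.

For a further step of this class, the class's rule gives its reaction energy at B3LYP-D3(BJ)/def2-SVP as the one at B3LYP/def2-SVP less 7.0 kcal/mol, with a margin of 2.2 kcal/mol (how far the span above reaches from its median); that margin is on the change of level alone.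

On this step: -47.0 kcal/mol less 7.0 kcal/mol gives -54.0 kcal/mol; the calculation at B3LYP-D3(BJ)/def2-SVP has -52.2 kcal/mol; 1.8 kcal/mol apart, inside the margin.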